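At the reactant end of the path stands `[H]/N=[CH:1]/[N:4](C)[CH:7]=[O:6]`, with every bond still as drawn. N4 is the hub of the molecule: it carries a methyl group, the formyl carbon C7 and the imine carbon C1. C7 in turn is doubly bonded to O6, and C1 is doubly bonded to an unlabelled nitrogen that bears a hydrogen. The product is `[H]/N=[CH:1]/[O:6]/[CH:7]=[N:4]/C`, in which C1 is attached to O6 and no longer to N4. Reading one drawing against the other gives the list of changes. The bond C1-O6 forms. The bond N4-C1 breaks. The bond N4-C7 rises to a double bond, and C7-O6 drops to a single bond. In sum the group at C1, with its imine nitrogen unchanged, migrates from the nitrogen to the oxygen of the formamide unit. The atoms involved are C1, N4, C7 and O6, and at the transition state they form a ring of four atoms.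

The drawings leave several things open. How high is the barrier for such a shift across a ring of four? Where on the path does the transition state lie? What stands between C1 and each of its two partners at that point? Does the path contain a minimum between its ends?

To follow the path, two conventions are needed. The first concerns energies: what follows is electronic energy at B3LYP-D3(BJ)/def2-SVP in the gas phase wherever nothing else is named, with each barrier counted from the minimum at the reactant end of the path. The second concerns bonding: bond orders are Wiberg bond orders in the IAO basis.

The thing to watch at any point is C1 and its distance to the two atoms that compete for it, N4 on one side and O6 on the other. For a position in the opening part of the stretch the calculation finds that at 25% of the stretch of the path in which the bonds change the electronic energy at B3LYP-D3(BJ)/def2-SVP in the gas phase is 15.9 kcal/mol above the minimum at the reactant end of the path, with C1-O6 at 2.59 Å (bond order 0.01), N4-C1 at 1.43 Å (0.96).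

The next place to look is the top of the profile, again at the same two contacts of C1. As to its location, the transition state comes at 70% of the stretch of the path in which the bonds change. The optimised saddle point can be read directly, for at 70% of the stretch of the path in which the bonds change the electronic energy at B3LYP-D3(BJ)/def2-SVP in the gas phase is 61.5 kcal/mol above the minimum at the reactant end of the path, with C1-O6 at 1.76 Å (bond order 0.50), N4-C1 at 1.87 Å (0.46). On the question of position, judged by how far the bond changes have come, the transition state is central.

For each of the two bonds of C1 there is also a mark on the path that tells where its change is centred. For the new contact to oxygen, C1-O6 reaches half of its change at 70% of the stretch of the path in which the bonds change. For the old contact to nitrogen, N4-C1 reaches half of its change at 66% of that stretch.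

The question of a minimum along the way concerns the overall form of the profile, and here the path runs in two stages through a single transition state, with no minimum between them.

What remains is the height of the climb. The path itself yields a barrier in electronic energy above the minimum at the reactant end of the path at B3LYP-D3(BJ)/def2-SVP in the gas phase that comes to 61.5 kcal/mol. A single-point energy on the same geometries gives a barrier in electronic energy above the minimum at the reactant end of the path at ωB97M-V/def2-TZVP//B3LYP-D3(BJ)/def2-SVP in the gas phase that comes to 59.9 kcal/mol.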